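One bond has to be made and two broken in `C[Se@@:3](=[O:8])[C:5](C)(C)[CH2:1]CC(F)F>>C[Se:3][OH:8].C[C:5](C)=[CH:1]CC(F)F`: H1-O8 forms, while H1-C1 and C5-Se3 break. As drawn, from left to right, this step is a selenoxide syn elimination. In the reactant, Se3 is a stereocentre as drawn and carries a methyl group, the doubly bound O8 and the carbon C5. C5 bears two methyl groups besides Se3 and C1, and it has no hydrogen. C1 is a methylene carbon that holds H1, a second hydrogen and a chain of one methylene ending in a difluoromethyl group. O8 is terminal and has no hydrogen in the reactant. The hydrogen that O8 takes up comes from C1, the carbon bonded to C5, and the two bonds that break lie on these adjacent carbons. Two molecules result. One is a selenenic acid, in which Se3 is singly bound to O8, and O8 now carries the former H1. The other is an alkene: C1-C5 rises to a double bond, C5 is left with its two methyl groups, and C1 bears one hydrogen and the fluorinated chain. On geometries from B3LYP-D3(BJ)/def2-SVP throughout: electronic energies in the gas phase, with barriers from the reactant at its lowest located minimum. +0.5 kcal/mol: by so much this step's barrier moves from M06-2X/def2-TZVP, 23.2 kcal/mol, to ωB97M-V/def2-TZVP, 23.7 kcal/mol. The median move among 151 steps of its class computed alike is +0.7 kcal/mol; eight of ten are found in the span from +0.4 kcal/mol to +1.1 kcal/mol: this step lies inside that span. Take the barrier at M06-2X/def2-TZVP of a next step computed alike and add the median of its class; the barrier at ωB97M-V/def2-TZVP should lie within 0.4 kcal/mol of that: for eight of ten or more of the counted steps the allowance was enough. Left as it stands, this step's 23.2 kcal/mol at M06-2X/def2-TZVP lies 0.5 kcal/mol from its barrier at ωB97M-V/def2-TZVP; counting the median in, the sum is 23.9 kcal/mol, the distance 0.2 kcal/mol: within the allowance. This step belongs to the 151 steps counted.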